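What happens to the atoms of the step `COC(OC)[C@@:5]1(C)[CH2:9][C:4](=O)[O:6]1>>COC(OC)[C:5](C)=[CH2:9].O=[C:4]=[O:6]`, and how high is its barrier?

C9-C4 and C5-O6 are the two bonds that have to break, while C9-C5 and O6-C4, single bonds in the reactant, each rise to a double bond. The step drawn here, read from left to right, is a loss of carbon dioxide from a beta-lactone ([2+2] cycloreversion to an alkene).

The reactant `COC(OC)[C@@:5]1(C)[CH2:9][C:4](=O)[O:6]1` contains a four-membered ring of C5, C9, C4 and O6. C4 is the carbonyl carbon of this ring: it bears an exocyclic oxygen by a double bond, and its two single bonds go to O6 and C9. O6 is the ring oxygen, joined to C4 and C5. C9 is a methylene carbon lying between C4 and C5. C5 is the substituted ring carbon and a stereocentre as drawn: besides C9 and O6 it bears a methyl group and a dimethoxymethyl group, and it carries no hydrogen. The carbon of the dimethoxymethyl group holds two methoxy groups and one hydrogen, and neither methoxy oxygen is bonded to a ring atom. C9-C4 and C5-O6 are opposite sides of the ring, and C9-C5 and O6-C4 are the other pair of sides.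

One molecule gives two, and the ring is gone. In `[CH2:9]=[C:5](C)C(OC)OC` the new double bond joins C9 and C5: C5 keeps the methyl and dimethoxymethyl groups and is no longer a stereocentre, and C9 is a terminal methylene end. In `O=[C:4]=[O:6]`, C4 is doubly bonded to O6 and to its former carbonyl oxygen.

Counted from the reactant at its lowest located minimum: electronic energies, gas phase, geometries from B3LYP-D3(BJ)/def2-SVP throughout. Between B3LYP-D3(BJ)/def2-SVP and B3LYP-D3(BJ)/def2-TZVP this step's barrier moves by -3.5 kcal/mol: from 38.2 kcal/mol to 34.7 kcal/mol. Over 166 steps of the class, computed alike, that change has a median of -3.1 kcal/mol; its middle eight tenths run from -3.9 kcal/mol to -2.3 kcal/mol: this step lies inside that span. Add the class's median to a barrier at B3LYP-D3(BJ)/def2-SVP: in eight of ten or more of these steps the sum lay within 0.8 kcal/mol of the barrier at B3LYP-D3(BJ)/def2-TZVP; on a next step of the class allow for as much. For this step the sum is 35.1 kcal/mol and the barrier at B3LYP-D3(BJ)/def2-TZVP 34.7 kcal/mol: 0.4 kcal/mol apart, within the allowance. This step's barrier is better taken from ωB97M-V/def2-TZVP, which on the same geometries gives 43.1 kcal/mol.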